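Both members start from a five-membered ring, drawn for the pentafluorophenyl member as `C[N:9]1[C:5](=[O:4])[C:3](=O)[C:6](Cl)=[C:1]1c1c(F)c(F)c(F)c(F)c1F` and for the 4-bromophenyl member as `C[N:9]1[C:5](=[O:4])[C:3](=O)[C:6](Cl)=[C:1]1c1ccc(Br)cc1`. In each ring N9 carries a methyl group, C5 and C3 are neighbouring carbonyl carbons, C6 carries chlorine and C1 carries the aryl group. The step is drawn as `C[N:9]1[C:5](=[O:4])[C:3](=O)[C:6](Cl)=[C:1]1c1c(F)c(F)c(F)c(F)c1F>>C/[N:9]=[C:1](\c1c(F)c(F)c(F)c(F)c1F)[C:6](Cl)=[C:3]=O.[C-:5]#[O+:4]`. N9-C5 and C5-C3 break, and C5 departs with O4 as carbon monoxide. The ring is left as an open chain, in which N9-C1 rises to a double bond, C6-C1 drops to a single bond and C3-C6 rises to a double bond, while in the carbon monoxide C5-O4 rises to a triple bond.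

The one change is the aryl group on C1. C1 stands in neither of the two breaking bonds; it is bonded to N9, one end of N9-C5. The methyl group on N9 and the chlorine on C6 are common to both members. The drawn structures leave open what a group in this position does to the step.

The forecaster reasoned that the aryl group would act through its link to C1 and not by direct participation. It expected the pentafluorophenyl group to work mainly by pulling electron density from C1. The forecaster argued that this pull would weaken the amide character of N9-C5 in the reactant and would help the developing imine at C1 in the transition state. The forecaster pictured some relief of contact between the ortho fluorines and the methyl group on N9 as the ring opened. The forecaster expected these effects to point the same way, and it judged them second-order for a group so remote from the breaking bonds. The pentafluorophenyl member should then have the lower barrier, and the forecaster put a figure on the gap.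

Unless something else is named, an energy here is an electronic energy at ωB97M-V/def2-TZVP on geometries from B3LYP-D3(BJ)/def2-SVP in the gas phase, and a barrier is counted from the reactant at its lowest located minimum. The blind forecast that the pentafluorophenyl member would have the lower barrier holds: the barrier in electronic energy above the reactant at its lowest located minimum at ωB97M-V/def2-TZVP//B3LYP-D3(BJ)/def2-SVP in the gas phase for the pentafluorophenyl member, 45.6 kcal/mol, is lower than that for the 4-bromophenyl member, 47.4 kcal/mol. For the gap itself, the blind forecast of 1.5 kcal/mol for the gap by which the pentafluorophenyl member would lie below the other, both barriers taken in electronic energy above the reactant at its lowest located minimum at ωB97M-V/def2-TZVP//B3LYP-D3(BJ)/def2-SVP in the gas phase, came out 0.3 kcal/mol too small, which counts as a hit. The barrier in electronic energy above the reactant at its lowest located minimum at ωB97M-V/def2-TZVP//B3LYP-D3(BJ)/def2-SVP in the gas phase of the 4-bromophenyl member lies 1.8 kcal/mol above that of the pentafluorophenyl member.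

The transition states come next. The questions there concern N9-C5, whose N9 is bonded to C1, then C5-C3, and then the charges on the atoms of these two bonds. Charges are IAO charges and bond orders are Wiberg bond orders in the IAO basis, at B3LYP-D3(BJ)/def2-SVP. The two members are about the same in the share of its change in bond order that N9-C5 has made, the share of its change in bond order that C5-C3 has made, the charge on N9, the charge on C5 and the charge on C3, all at the transition state. As for the position along the path, the transition state is late in both members.

The step ends with the open chain and carbon monoxide as separate molecules. At that end of the step, the reaction energy in electronic energy between the separate, relaxed molecules of the two sides at ωB97M-V/def2-TZVP//B3LYP-D3(BJ)/def2-SVP in the gas phase for the pentafluorophenyl member, 33.5 kcal/mol, is lower than that for the 4-bromophenyl member, 36.0 kcal/mol. A second energy scale closes the comparison, where the barrier in electronic energy above the reactant at its lowest located minimum at B3LYP-D3(BJ)/def2-SVP in the gas phase for the 4-bromophenyl member, 50.5 kcal/mol, is higher than that for the pentafluorophenyl member, 48.2 kcal/mol.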